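`F[C:2][F:5].COC(=O)OC(C)(C)[C:7]#[CH:8]`

C2 carries two fluorine atoms and nothing else. At one end of the triple bond, C8 carries a single hydrogen. At the other end, C7 carries a carbon with two methyl groups and the oxygen of a methyl carbonate. Drawn out, the step is `F[C:2][F:5].COC(=O)OC(C)(C)[C:7]#[CH:8]>>COC(=O)OC(C)(C)[C:7]1=[CH:8][C@@:2]1(F)[F:5]`. The step drawn here, read from left to right, is an addition of a singlet carbene to an alkyne (a cyclopropene forms). Two bonds form, C2-C8 and C2-C7. The product holds a ring of three carbons with a double bond in it and both fluorines on one ring carbon.

The forecaster expected the fluorines to feed lone pairs into the empty orbital of C2 and tame the carbene. It reasoned that the oxygen-bearing carbon on C7 would pull weakly on the triple bond and make it a slightly poorer partner. The forecaster judged that neither effect would be large. The ring should form with no charge separation or proton transfer. For the whole step, the forecaster thought the gain would come from two new carbon-carbon bonds and the end of the carbene. It expected the loss of one alkyne pi bond and the closing of the ring to count against that gain. It reasoned that the fluorines would shrink the gain and that the ring would eat further into it. The step should still run downhill, with the gain held back.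

How high is the climb? What follows is electronic energy at ωB97M-V/def2-TZVP on geometries from B3LYP-D3(BJ)/def2-SVP in the gas phase wherever nothing else is named, with each barrier counted from the separated molecules. The calculation gives a barrier in electronic energy above the separated molecules at ωB97M-V/def2-TZVP//B3LYP-D3(BJ)/def2-SVP in the gas phase that comes to 11.3 kcal/mol. The blind forecast of 13.0 kcal/mol for the barrier in electronic energy above the separated molecules at ωB97M-V/def2-TZVP//B3LYP-D3(BJ)/def2-SVP in the gas phase lies 1.7 kcal/mol over the calculated value and counts as a hit.

The two molecules also form a complex at the reactant end of the path, which gives a second place to count from. The count from there brings a barrier in electronic energy above the complex of the two partners at ωB97M-V/def2-TZVP//B3LYP-D3(BJ)/def2-SVP in the gas phase that comes to 14.5 kcal/mol. Set side by side, counted from the complex of the two partners the barrier in electronic energy at B3LYP-D3(BJ)/def2-SVP in the gas phase is 5.0 kcal/mol higher than counted from the separated molecules. Keep basis-set superposition in mind: with a double-zeta basis, partners that sit close use each other's basis functions, so the complex and the saddle point both come out a few kcal/mol too low relative to the separated molecules.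

Now the same structures go through other methods. In the computed energies, the barrier in electronic energy above the separated molecules in the gas phase, always with the saddle point and the minima on both sides as optimised at B3LYP-D3(BJ)/def2-SVP, comes to 3.6 kcal/mol at B3LYP-D3(BJ)/def2-SVP, 2.4 kcal/mol at B3LYP-D3(BJ)/6-31G(d), 7.6 kcal/mol at B3LYP-D3(BJ)/def2-TZVP, 9.7 kcal/mol at ωB97X-D/6-311+G(d,p) and 11.3 kcal/mol at ωB97M-V/def2-TZVP. With the functional kept, going from B3LYP-D3(BJ)/def2-SVP to B3LYP-D3(BJ)/6-31G(d)//B3LYP-D3(BJ)/def2-SVP, in electronic energy in the gas phase, lowers the barrier, counted from the separated molecules, by 1.2 kcal/mol. The functional also stays put here: going from B3LYP-D3(BJ)/def2-SVP to B3LYP-D3(BJ)/def2-TZVP//B3LYP-D3(BJ)/def2-SVP, in electronic energy in the gas phase, raises the barrier, counted from the separated molecules, by 4.0 kcal/mol. A new functional and a new basis set come as one move: going from B3LYP-D3(BJ)/def2-SVP to ωB97X-D/6-311+G(d,p)//B3LYP-D3(BJ)/def2-SVP, in electronic energy in the gas phase, raises the barrier, counted from the separated molecules, by 6.1 kcal/mol.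

That leaves where the step leads. The path has a -48.8 kcal/mol reaction energy in electronic energy between the minima at the two ends of the path at ωB97M-V/def2-TZVP//B3LYP-D3(BJ)/def2-SVP in the gas phase. The same path shows a -54.1 kcal/mol reaction energy in electronic energy between the minima at the two ends of the path at B3LYP-D3(BJ)/def2-SVP in the gas phase. The step carries a -52.0 kcal/mol reaction energy in electronic energy between the separate, relaxed molecules of the two sides at ωB97M-V/def2-TZVP//B3LYP-D3(BJ)/def2-SVP in the gas phase. As to the whole step, the blind forecast of -32.0 kcal/mol for the reaction energy in electronic energy between the separate, relaxed molecules of the two sides at ωB97M-V/def2-TZVP//B3LYP-D3(BJ)/def2-SVP in the gas phase lies 20.0 kcal/mol over the calculated value.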